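Faced with `C[C:6]([C:2](=O)[OH:1])=[CH2:5]>>C[C:6](=[C:2]=O)[CH2:5][OH:1]`, the forecaster thought of a shift of the hydroxyl group from one end of a three-carbon unit to the other.

What must change for that? As drawn, O1 sits on C2, the carboxyl carbon, and ends up on C5, the methylene end of the alkene. C6 carries the methyl group and stays bonded to both C2 and C5. The new bond C5-O1 forms and C2-O1 breaks, while C6-C5 drops to a single bond and C2-C6 rises to a double bond. The product is a ketene with a hydroxymethyl group on C6. At the transition state the reacting atoms O1, C2, C6 and C5 form a ring of four atoms.

How hard should this be? The forecaster reasoned that the oxygen must slide across a small ring with poor orbital overlap. Such a bridged migration should be strongly disfavoured, and the forecaster guessed its barrier from that thought.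

Where along the path should the saddle point lie? The forecaster reasoned that the product would be much less favourable than the acid, with its cumulated double bonds on C2. It argued that the step should cost energy overall. It concluded that such a step should have a late transition state. The forecaster expected the forming C5-O1 to be somewhat shorter than the breaking C2-O1 at that point. It pictured the oxygen roughly over the middle of the three carbons, with both bonds stretched.

What does the path look like on the way over? The path runs in one stage.

How high is the climb? The level is ωB97M-V/def2-TZVP//B3LYP-D3(BJ)/def2-SVP in the gas phase and the energies are given in electronic energy, unless something else is named; a barrier is counted from the minimum at the reactant end of the path. On the geometries optimised at B3LYP-D3(BJ)/def2-SVP, the saddle point's and those of the minima on both sides, the barrier in electronic energy above the minimum at the reactant end of the path in the gas phase comes to 67.9 kcal/mol at B3LYP-D3(BJ)/def2-SVP, 73.3 kcal/mol at M06-2X/def2-TZVP and 70.0 kcal/mol at ωB97M-V/def2-TZVP. The blind forecast of 72.0 kcal/mol for the barrier in electronic energy above the minimum at the reactant end of the path at ωB97M-V/def2-TZVP//B3LYP-D3(BJ)/def2-SVP in the gas phase came out 2.0 kcal/mol too high, which counts as a hit.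

What of the far end of the path? The computed profile closes on a reaction energy in electronic energy between the minima at the two ends of the path at ωB97M-V/def2-TZVP//B3LYP-D3(BJ)/def2-SVP in the gas phase that comes to 23.8 kcal/mol.

How far has O1 moved from C2 at the saddle point? The optimised structures have C2-O1 at 1.35 Å at the reactant end of the path and C2-O1 at 1.69 Å at the transition state. The forecast of 2.02 Å for C2-O1 came out 0.33 Å too long.

And how close has O1 come to C5? The product structure has C5-O1 at 1.41 Å at the product end of the path, and the saddle point has C5-O1 at 1.89 Å at the transition state. The forecast of 1.92 Å for C5-O1 came out 0.03 Å too long, which counts as a hit. The guess that C5-O1 would be shorter than C2-O1 at the saddle point does not hold: C5-O1 is the longer of the two.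

How is charge spread over the atoms of the ring? Bond orders are Wiberg bond orders in the IAO basis and charges are IAO charges, at B3LYP-D3(BJ)/def2-SVP. For the methylene end there is C5 with a charge of -0.29 e at the reactant end of the path and C5 with a charge of -0.05 e at the transition state. For the carboxyl carbon the calculation has C2 with a charge of 0.51 e at the reactant end of the path and C2 with a charge of 0.45 e at the transition state. The migrating atom appears as O1 with a charge of -0.45 e at the reactant end of the path and O1 with a charge of -0.49 e at the transition state.

How far have the bonds come at the saddle point? The two carbon-oxygen bonds show C5-O1 with a bond order of 0.52 and C2-O1 with a bond order of 0.58. Within the carbon chain the calculation has C6-C5 with a bond order of 1.29 and C2-C6 with a bond order of 1.35. C5-O1 stands at 51% of its change in bond order, and C2-O1 stands at 47% of its change in bond order. The two forming and breaking bonds have made 49% of their change in bond order on average. The blind forecast that the transition state would be late does not hold: the transition state is central.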